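`[CH:7]#[N+:3][S-:9].C[N:2]=[CH2:8]>>C[N:2]1[CH:7]=[N:3][S:9][CH2:8]1`

`C[C:7]#[N+:3][S-:9].C[N:2]=[CH2:8]>>C[C:7]1=[N:3][S:9][CH2:8][N:2]1C`

One class holds both reactions shown: taken from left to right as drawn, either one is a 1,3-dipolar cycloaddition of a nitrile sulfide to an imine.

Both the hydrogen member and the methyl member have the same imine on the left-hand side, with N2 double-bonded to the methylene carbon C8. Beside it stands a nitrile sulfide, in which C7 is triple-bonded to N3 and N3 is bonded to S9, with a positive formal charge on N3 and a negative one on S9. The right-hand side of each member is a single uncharged molecule, a five-membered ring of N2, C7, N3, S9 and C8. Two bonds form: C7-N2 and S9-C8. C7-N3 drops from a triple to a double bond, and N2-C8 drops to a single bond; no pair of bonded atoms is parted. The one group that is changed sits on C7: a hydrogen atom in the hydrogen member, a methyl group in the methyl member. On both sides it stands directly on C7, an atom whose bonds change; in the ring, C7 lies between N2 and N3.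

Either member's reaction energy is a difference between the separate, relaxed molecules of the two sides: right-hand side less left-hand side; the four reaction energies are electronic energies, computed at B3LYP-D3(BJ)/def2-SVP; structures are not part of the comparison: reactants and products are the gas-phase ones in both media; a difference of 1.0 kcal/mol or less is too close to call; above that, the lower reaction energy is the more negative or less positive one. The reaction energies in the gas phase are -46.5 kcal/mol (the hydrogen member) and -42.8 kcal/mol (the methyl member); the two differ by 3.7 kcal/mol, with the hydrogen member the lower. In a conductor-like polarizable continuum model of acetonitrile, -45.3 kcal/mol is computed as the reaction energy of the hydrogen member, -39.8 kcal/mol as that of the methyl member; the difference comes to 5.5 kcal/mol, and the lower value belongs to the hydrogen member. On paper, the methyl member's reaction forwards and the hydrogen member's backwards add up to an exchange, whose energy is the methyl member's reaction energy less the hydrogen member's. Between the gas phase and the conductor-like model of acetonitrile the shifts in reaction energy are +1.2 kcal/mol for the hydrogen member, +3.0 kcal/mol for the methyl member; that takes the difference from +3.7 kcal/mol to +5.5 kcal/mol: a change of 1.8 kcal/mol. In this class, where 67 pairs of 56 reactions are counted, the median shift of a reaction energy is 2.6 kcal/mol in size, the median change of a difference 1.8 kcal/mol; eight in ten differences change by 2.4 kcal/mol or less; a lower member can be named in the gas phase in 51 pairs: in the conductor-like model of acetonitrile the same member is lower in 48, the other in 1, and the call is too close in 2; this pair is part of that count. Looking ahead to the next pair of this class, the difference in the gas phase serves as the estimate in the conductor-like model of acetonitrile, to within 2.4 kcal/mol eight times out of ten; in 48 of the 51 ranked pairs the lower member stays the same; the 1.8 kcal/mol of a difference compares with 2.6 kcal/mol for a reaction energy on its own: larger, though not double; what is measured is the change of medium, not the error of the continuum model. For this pair the rule is off by 1.8 kcal/mol, a miss within the 2.4 kcal/mol that covers eight pairs in ten; in the gas phase as in the conductor-like model of acetonitrile, the lower reaction energy belongs to the hydrogen member.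

How often such an estimate holds was counted on some computed cases of the class; for further cases it may hold less often.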